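The forecaster saw the structures, the bonds that change, the level and the medium, and it saw no number of the calculation. The reaction as drawn is `C/[CH:8]=[CH:3]/[CH:9]=[CH2:2].CC(C)OC[CH:7]=[O:1]>>CC(C)OC[C@@H:7]1[C@H:8](C)[CH:3]=[CH:9][CH2:2][O:1]1`. The step drawn here, read from left to right, is a hetero-Diels-Alder reaction of a diene with a heterodienophile. Of the two molecules, partner A is `[CH2:2]=[CH:9]/[CH:3]=[CH:8]/C`, which bears C2, C3, C8 and C9, and partner B is `CC(C)OC[CH:7]=[O:1]`, which bears O1 and C7. The aldehyde carbon C7 carries a methylene group linked through an ether oxygen to an isopropyl group. C8 carries the methyl group, and C2 is a methylene end. Two bonds form, C8-C7 and C2-O1, and a six-membered ring closes with one oxygen in it. C3-C9 rises to a double bond. C8-C3 drops to a single bond, C9-C2 drops to a single bond, and C7-O1 drops to a single bond.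

The forecaster reasoned that the carbonyl would be weakly activated because no catalyst or acid was present. Without such activation the barrier should stand above that of an all-carbon counterpart. The forecaster expected C8-C7 to carry the main orbital interaction and to be advanced at the transition state. The forecaster expected C2-O1 to lag considerably and to remain the longer contact, because the oxygen lone pair should engage only once the carbon framework had bent into place. The forecaster concluded that the transition state should be central, since one bond would be advanced and the other would still be loose.

The geometry of the saddle point comes next. The calculation locates an endo transition state, with a ring of six reacting atoms and a single imaginary frequency of 528i cm-1. For the new carbon-carbon contact, the optimised structure has a C8-C7 distance of 2.05 Å at the transition state. The forecast of 2.05 Å for C8-C7 is exactly the calculated value and counts as a hit. The carbon-oxygen contact at the saddle point shows a C2-O1 distance of 2.01 Å. The forecast of 2.40 Å for C2-O1 is 0.39 Å longer than the calculated value. The finished ring has a C8-C7 distance of 1.54 Å at the product end of the path and a C2-O1 distance of 1.41 Å.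

To follow the electrons between these two ends, a measure of bonding is needed, and the bond orders are of Wiberg's kind, in the IAO basis, at B3LYP-D3(BJ)/def2-SVP. The two new bonds stand at a C8-C7 bond order of 0.46 at the transition state and a C2-O1 bond order of 0.37. Across the four-carbon chain the computed values are a C3-C9 bond order of 1.43, a C8-C3 bond order of 1.38 and a C9-C2 bond order of 1.46. The carbonyl bond comes to a C7-O1 bond order of 1.42. Expressed as progress, C8-C7 has made 47% of its change in bond order, and C2-O1 has made 38% of its change in bond order. As a mean, the two forming bonds have made 43% of their change in bond order on average, with a synchronicity of 0.89 at the transition state. The motion over the saddle point divides as well: C8-C7 makes up 53% of the stretching of the two forming bonds in the imaginary mode, and C2-O1 makes up 47% of the stretching of the two forming bonds in the imaginary mode. The blind forecast that the transition state would be central holds: the saddle point is central. Along the reaction coordinate, the path runs in one stage.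

The frontier orbitals of the two partners come into view next. Of the two possible pairings, the gap from the HOMO of partner B to the LUMO of partner A at B3LYP-D3(BJ)/def2-SVP, 6.0 eV, is larger than the gap from the HOMO of partner A to the LUMO of partner B at B3LYP-D3(BJ)/def2-SVP, 5.2 eV.

Energies now enter the account, and for them the level is ωB97M-V/def2-TZVP//B3LYP-D3(BJ)/def2-SVP in the gas phase, the energies are given in electronic energy and a barrier is counted from the separated molecules, unless something else is named. Splitting the climb into the reshaping of each partner and the contact between them, the 27.1 kcal/mol of electronic energy to distort partner A, the 14.6 kcal/mol of electronic energy to distort partner B and the electronic interaction energy of -22.3 kcal/mol between them add up to the barrier of 19.4 kcal/mol in electronic energy above the separated molecules at B3LYP-D3(BJ)/def2-SVP in the gas phase. Over the whole step the calculation arrives at a reaction energy that comes to -26.8 kcal/mol between the separate, relaxed molecules of the two sides, in electronic energy at ωB97M-V/def2-TZVP//B3LYP-D3(BJ)/def2-SVP in the gas phase. For the climb itself, the barrier in electronic energy above the separated molecules in the gas phase, always with the saddle point and the minima on both sides as optimised at B3LYP-D3(BJ)/def2-SVP, comes to 19.4 kcal/mol at B3LYP-D3(BJ)/def2-SVP, 17.7 kcal/mol at PBE0-D3(BJ)/def2-SVP, 20.9 kcal/mol at PBE0-D3(BJ)/def2-TZVP, 23.1 kcal/mol at ωB97X-D/def2-SVP and 25.3 kcal/mol at ωB97M-V/def2-TZVP. The blind forecast of 27.5 kcal/mol for the barrier in electronic energy above the separated molecules at ωB97M-V/def2-TZVP//B3LYP-D3(BJ)/def2-SVP in the gas phase lies 2.2 kcal/mol over the calculated value.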